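How do I read two rearrangements off their drawings, and where does the calculation come in?

`C/[CH:1]=[C:11](/N)[C:9](=O)[O:5]O>>C[CH:1]([O:5]O)[C:11](N)=[C:9]=O` is the first reaction and `[H]/N=[C:14]1\[O:8][CH2:4][CH:7]=[CH:2]1>>N=[C:14]=[CH:2][CH2:7][CH:4]=[O:8]` is the second reaction. The labels mark the atoms whose bonds change, and every label belongs to one drawing alone.

Take the first reaction whole. What goes in is `C/[CH:1]=[C:11](/N)[C:9](=O)[O:5]O`, an open chain of four carbon atoms. A methyl group sits on C1, and C1 is joined to C11 by a double bond. C11 bears an amino group and the carbon C9. C9 is the carbon of a peroxy acid group: it holds a doubly bonded oxygen and, by a single bond, O5, and O5 in turn holds a hydroxyl group. Read O5 and its hydroxyl group as one unit, a hydroperoxy group, and the change is told briefly: the unit leaves C9 and lands on C1. C9-O5 breaks and C1-O5 forms. C11-C1 drops to a single bond, and C9-C11 rises to a double bond. The reacting atoms C1, C11, C9 and O5 form a ring of four atoms at the transition state. What comes out is `C[CH:1]([O:5]O)[C:11](N)=[C:9]=O`. C1 is now a saturated carbon with a methyl group, one hydrogen and the hydroperoxy group. C9 has two double bonds, one to C11 and one to its oxygen: the product is a ketene. The amino group still sits on C11. The oxygen-oxygen bond and the bonds to hydrogen are drawn the same on both sides: three in the methyl group, one on C1, two in the amino group and one in the hydroperoxy group, seven bonds to hydrogen.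

Each barrier is counted from the minimum at the reactant end of the path; all stand at ωB97M-V/def2-TZVP on geometries from B3LYP-D3(BJ)/def2-SVP in the gas phase. Temperature 298.15 K; zero-point and thermal terms from a frequency calculation at B3LYP-D3(BJ)/def2-SVP. The barrier of the first reaction, kind by kind, in kcal/mol: 61.5 (electronic energy), 59.8 (with zero-point energy), 59.5 (enthalpy), 60.3 (free energy, harmonic, 1 atm), 60.2 (free energy, low modes after Grimme, 1 M).

Now the second reaction. What goes in is `[H]/N=[C:14]1\[O:8][CH2:4][CH:7]=[CH:2]1`, a ring of five atoms: C14, O8, C4, C7 and C2. C14 carries, outside the ring, a double bond to a nitrogen that holds one hydrogen. Within the ring C14 is bonded to O8 on one side and to C2 on the other. C2 and C7 share a double bond, and each holds one hydrogen. C4 is a methylene carbon between C7 and O8, and H4 is one of its two hydrogens. That gives five bonds to hydrogen in the drawing. C4-H4 breaks and C7-H4 forms: the hydrogen goes from one carbon to its neighbour. C14-O8 breaks, and with it the ring opens. C4-O8 rises to a double bond, C14-C2 rises to a double bond, and C2-C7 drops to a single bond. The reacting atoms C14, O8, C4, H4, C7 and C2 form a ring of six atoms at the transition state. What comes out is `N=[C:14]=[CH:2][CH2:7][CH:4]=[O:8]`, an open chain. C4 and O8 are now an aldehyde group. C7 is the new methylene carbon, with the former H4 on it. C14 has two double bonds, one to nitrogen and one to C2: this end is a ketenimine.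

The second reaction's barrier in kcal/mol: electronic energy 62.8; with zero-point energy 58.3; enthalpy 58.5; free energy (harmonic, 1 atm) 58.3; free energy (low modes after Grimme, 1 M) 58.3. Moving the standard state from 1 atm to 1 M leaves both free-energy barriers as they are: in each reaction one species goes in and one saddle point comes out. What is left of the last step once the standard state is set aside, -0.1 in the first reaction and 0.0 kcal/mol in the second, is the low modes' treatment after Grimme.

Set the two drawings next to each other. Both products end in a carbon with two double bonds, a ketene in one and a ketenimine in the other, and in both that carbon gave up a single bond to oxygen. Both reactants hold nitrogen, oxygen and one carbon-carbon double bond that is drawn single at the end. They are unlike in several ways. One reactant is an open chain and stays one; the other is a ring and opens. One holds three oxygen atoms and an oxygen-oxygen bond, the other a single oxygen atom. The nitrogen is an amino group here and an imine there. The travelling group is a hydroperoxy unit bound through oxygen in one, a lone hydrogen atom in the other. The ring of reacting atoms counts four in the first reaction and six in the second.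

On the travelling group, in the second reaction a hydrogen is among the atoms whose bonds form or break, in the first reaction none is; both start from one molecule and end as one. For the hydroperoxy shift and the ring opening set side by side, the calculation finds that in electronic energy the second reaction's barrier is the higher by 1.3 kcal/mol; in free energy (low modes after Grimme, 1 M) the first reaction's is, by 1.9 kcal/mol: the order has turned round. Held against other computed reactions with a ring of four reacting atoms, the first reaction's zero-point step, -1.7 kcal/mol, lies between the first and the last tenth of the 2,894 reactions from one molecule with no hydrogen among the atoms whose bonds form or break, whose changing bonds close a ring of four: median -1.9, first and last tenth -3.3 and -0.8 kcal/mol. Where H4 goes from C4 to C7, -4.5 kcal/mol is the second reaction's zero-point step; the 830 reactions from one molecule, where a hydrogen goes from carbon to carbon, have a median of -3.7, with the first tenth at -5.2 and the last at -2.7 kcal/mol: it lies between the two tenths. With the hydrogen shift named ahead of the hydroperoxy shift, adding zero-point energy moves the second reaction's barrier by -4.5 and the first reaction's by -1.7 kcal/mol: the second reaction's step is the lower by 2.8 kcal/mol. The drawings showed seven bonds to hydrogen in the open chain and five in the ring; the first reaction has seven modes above 2,500 cm-1 in the reactant and seven at the saddle point; the second has five and four; in both the first count equals the number of bonds to hydrogen atoms. C4-H4 is the bond to hydrogen that breaks in the ring opening; the modes above 2,500 cm-1 move the first reaction's barrier by -0.4 and the second's by -3.9 kcal/mol: the second reaction's part is the lower by 3.5 kcal/mol; all other modes together move the first's by -1.3 and the second's by -0.6 kcal/mol. Among pairs of reactions sorted by the same mark, the travelling hydrogen, the zero-point step is the lower where a hydrogen is among the atoms whose bonds form or break, as in 79 of 100 pairs of this kind. The modes above 2,500 cm-1 are the stretches of the bonds to hydrogen; in the second reaction the hydrogen whose bond breaks has no such stretch at the saddle point, and that stretch's zero-point energy comes off the barrier.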